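The forecaster had the reaction as drawn, `C[N-:6][N+:4]#[C:5]C(F)(F)F.Brc1ccc(C[C:1]#[CH:2])cc1>>C[n:6]1[n:4][c:5](C(F)(F)F)[c:1](Cc2ccc(Br)cc2)[cH:2]1`, and it had none of the calculation's numbers. As drawn, from left to right, this step is a 1,3-dipolar cycloaddition of a nitrile imine to an alkyne. Partner A is `C[N-:6][N+:4]#[C:5]C(F)(F)F`, which bears N4, C5 and N6, and partner B is `[CH:2]#[C:1]Cc1ccc(Br)cc1`, which bears C1 and C2. On partner A the trifluoromethyl group stands on C5 and the methyl group on N6. On partner B, C1 carries the methylene group that leads to the bromophenyl ring, and C2 carries the hydrogen. Two bonds form, C5-C1 and N6-C2, so a ring of five atoms closes. What must a careful reader ask at this point? Three things: how high the barrier is, how long the two forming bonds are at the transition state, and where on the path that point lies.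

The forecaster reasoned that the trifluoromethyl group would draw electron density from partner A and lower its frontier orbitals. It reasoned that the alkyne should then donate into partner A. The forecaster argued that the larger orbital coefficient on C5 would make C5-C1 the shorter forming bond and N6-C2 the longer one. The forecaster expected the benzylic group on C1 to add somewhat to the barrier. It reasoned that both forming distances would stay beyond their final values at the transition state. It concluded that the transition state should be early, on the way to a strongly exothermic ring formation.

A sceptic starts by asking whether a saddle point connects the two sides at all. The structure located between them has a single imaginary frequency of 352i cm-1. The path has a single stage. And how high does it stand? Barriers are counted from the separated molecules; unless something else is named they are given in electronic energy, in the gas phase, at M06-2X/def2-TZVP//B3LYP-D3(BJ)/def2-SVP. The calculation gives an 8.5 kcal/mol barrier in electronic energy above the separated molecules at M06-2X/def2-TZVP//B3LYP-D3(BJ)/def2-SVP in the gas phase. The blind forecast of 13.0 kcal/mol for the barrier in electronic energy above the separated molecules at M06-2X/def2-TZVP//B3LYP-D3(BJ)/def2-SVP in the gas phase came out 4.5 kcal/mol too high.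

What does reshaping each partner cost at that point? The electronic distortion energy of partner A at B3LYP-D3(BJ)/def2-SVP in the gas phase, 10.9 kcal/mol, is larger than that of partner B, 5.3 kcal/mol. Set against that cost is an electronic interaction energy of -14.5 kcal/mol between the two distorted partners at the transition state at B3LYP-D3(BJ)/def2-SVP in the gas phase. And the far end of the step? It lies at a reaction energy of -114.5 kcal/mol in electronic energy between the separate, relaxed molecules of the two sides at M06-2X/def2-TZVP//B3LYP-D3(BJ)/def2-SVP in the gas phase.

Now the geometry, one forming bond at a time. The saddle point has a C5-C1 distance of 2.36 Å at the transition state, and the comparison for it is a C5-C1 distance of 1.42 Å at the product end of the path. The blind forecast of 2.25 Å for C5-C1 at the transition state came out 0.11 Å too short, which counts as a hit. On the nitrogen side the same structure has an N6-C2 distance of 2.39 Å, and the comparison is an N6-C2 distance of 1.36 Å at the product end of the path. The blind forecast of 2.45 Å for N6-C2 at the transition state came out 0.06 Å too long, which counts as a hit. In the imaginary mode, C5-C1 makes up 54% of the stretching of the two forming bonds in the imaginary mode, and N6-C2 makes up 46% of the stretching of the two forming bonds in the imaginary mode.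

Distances give position on the path only indirectly, so a second measure is needed. Charges are IAO charges and bond orders are Wiberg bond orders in the IAO basis, at B3LYP-D3(BJ)/def2-SVP. The saddle point carries a bond order of 0.22 for C5-C1 at the transition state and a bond order of 0.20 for N6-C2. The bonds inside the partners stand at a bond order of 2.63 for C1-C2, a bond order of 2.03 for C5-N4 and a bond order of 1.52 for N4-N6. How far have the new bonds come? C5-C1 has made 17% of its change in bond order, and N6-C2 has made 16% of its change in bond order. C5-C1 and N6-C2 are about equally far along at the transition state, with a synchronicity of 0.98 at the transition state. The two forming bonds have made 16% of their change in bond order on average at the transition state. The blind forecast that the transition state would be early holds: this is an early transition state.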